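Take the structures as drawn: `C[C:2](C)=[C:8]=O.CC(Cl)=[C:7]=[O:9]>>C/C(Cl)=[C:7]1\[C:2](C)(C)[C:8](=O)[O:9]1`. Two methyl groups sit on C2, and C2 is doubly bonded to C8, which carries a doubly bonded oxygen. In the other molecule C7 is doubly bonded to O9, and the carbon next to C7 carries a methyl group and a chlorine. The product as drawn holds a four-membered ring of C2, C7, O9 and C8. The new bonds are C2-C7 and C8-O9; C2-C8 drops to a single bond, and C7-O9 drops to a single bond. The carbon with the chlorine stays doubly bonded to C7, outside the ring, and C8 keeps its doubly bonded oxygen.

As drawn, from left to right, this step is a [2+2] cycloaddition of two ketenes to a 4-alkylidene beta-lactone (the diketene type).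

A drawing carries no energy. What has to be known is how high the barrier is, what the reaction energy comes to, and how far each number depends on the level of theory. The saddle point and the minima on both sides were optimised at B3LYP-D3(BJ)/def2-SVP; each other level named below is a single point on those geometries.

The level is B3LYP-D3(BJ)/def2-SVP in the gas phase and the energies are given in electronic energy, unless something else is named; a barrier is counted from the separated molecules. What barrier belongs to the level of the optimisation? The calculation finds a 16.1 kcal/mol barrier in electronic energy above the separated molecules at B3LYP-D3(BJ)/def2-SVP in the gas phase. And the energy of the whole step? Next comes a reaction energy of -38.6 kcal/mol in electronic energy between the separate, relaxed molecules of the two sides at B3LYP-D3(BJ)/def2-SVP in the gas phase.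

What part does the dispersion term play in that barrier? At B3LYP-D3(BJ)/def2-SVP, in electronic energy, the D3(BJ) dispersion term lowers the barrier, counted from the separated molecules, by 7.3 kcal/mol. What remains once that term is removed? That leaves a 23.4 kcal/mol barrier in electronic energy above the separated molecules at B3LYP/def2-SVP//B3LYP-D3(BJ)/def2-SVP in the gas phase. Beside it stands a reaction energy of -32.8 kcal/mol in electronic energy between the separate, relaxed molecules of the two sides at B3LYP/def2-SVP//B3LYP-D3(BJ)/def2-SVP in the gas phase.

A sceptic then asks for other levels, one family at a time. What does the first of them say? On those geometries there is a 15.3 kcal/mol barrier in electronic energy above the separated molecules at M06-2X/6-31G(d)//B3LYP-D3(BJ)/def2-SVP in the gas phase. For the whole step there is a reaction energy of -44.6 kcal/mol in electronic energy between the separate, relaxed molecules of the two sides at M06-2X/6-31G(d)//B3LYP-D3(BJ)/def2-SVP in the gas phase. How far does that barrier stand from the starting value? In electronic energy in the gas phase, the change from B3LYP-D3(BJ)/def2-SVP to M06-2X/6-31G(d)//B3LYP-D3(BJ)/def2-SVP moves the barrier, counted from the separated molecules, by 0.8 kcal/mol, which counts as about the same.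

The next question goes to another basis set. On the same geometries the calculation has a 16.1 kcal/mol barrier in electronic energy above the separated molecules at M06-2X/6-311+G(d,p)//B3LYP-D3(BJ)/def2-SVP in the gas phase. The two sides then stand at a reaction energy of -39.1 kcal/mol in electronic energy between the separate, relaxed molecules of the two sides at M06-2X/6-311+G(d,p)//B3LYP-D3(BJ)/def2-SVP in the gas phase. And the shift? In electronic energy in the gas phase, the change from B3LYP-D3(BJ)/def2-SVP to M06-2X/6-311+G(d,p)//B3LYP-D3(BJ)/def2-SVP moves the barrier, counted from the separated molecules, by 0.0 kcal/mol, which counts as about the same.

The second family remains. On those geometries it brings a 17.4 kcal/mol barrier in electronic energy above the separated molecules at ωB97X-D/6-311+G(d,p)//B3LYP-D3(BJ)/def2-SVP in the gas phase. For the step as a whole there is a reaction energy of -39.6 kcal/mol in electronic energy between the separate, relaxed molecules of the two sides at ωB97X-D/6-311+G(d,p)//B3LYP-D3(BJ)/def2-SVP in the gas phase. What is the distance from the starting value? In electronic energy in the gas phase, the change from B3LYP-D3(BJ)/def2-SVP to ωB97X-D/6-311+G(d,p)//B3LYP-D3(BJ)/def2-SVP raises the barrier, counted from the separated molecules, by 1.3 kcal/mol.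

One question is left: what does the last level say? Its answer is a 19.1 kcal/mol barrier in electronic energy above the separated molecules at ωB97X-D/def2-TZVP//B3LYP-D3(BJ)/def2-SVP in the gas phase. Alongside comes a reaction energy of -39.0 kcal/mol in electronic energy between the separate, relaxed molecules of the two sides at ωB97X-D/def2-TZVP//B3LYP-D3(BJ)/def2-SVP in the gas phase. And the last shift? In electronic energy in the gas phase, the change from B3LYP-D3(BJ)/def2-SVP to ωB97X-D/def2-TZVP//B3LYP-D3(BJ)/def2-SVP raises the barrier, counted from the separated molecules, by 3.0 kcal/mol.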